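In `FC(F)(F)[C:4]([CH:3]=[CH2:1])=[CH2:9].C[C:2](C)=[CH:7]C(=O)C(F)(F)F>>C[C:2]1(C)[CH2:1][CH:3]=[C:4](C(F)(F)F)[CH2:9][C@H:7]1C(=O)C(F)(F)F` the two bonds to be made are C1-C2 and C9-C7. C1-C2 forms between a methylene end of the diene and the carbon bearing the two methyl groups; C9-C7 forms between the other methylene end and the carbon bearing the trifluoroacetyl group. In the drawing, C1-C3 drops to a single bond, C4-C9 drops to a single bond and C2-C7 drops to a single bond, while C3-C4 rises to a double bond. The trifluoromethyl group stays on C4. The drawn product carries a ring of six carbon atoms, running C2, C1, C3, C4, C9, C7. The step drawn here, read from left to right, is a Diels-Alder reaction.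

The saddle point and the minima on both sides were optimised at B3LYP-D3(BJ)/def2-SVP in the gas phase. The saddle point found there is exo and s-cis, and at it the reacting atoms form a ring of six atoms. Here s-cis means that the non-reacting carbonyl group on C7 has its oxygen on the same side of its bond to C7 as the double bond C2-C7. Two further levels, M06-2X/6-31G(d) and PBE0-D3(BJ)/def2-SVP, enter as single points on those geometries. What does going to each of these two levels do to the barrier? How high is the barrier at each of the three levels? What reaction energy does each one assign to the step?

For all that comes now, unless the sentence names something else, read every energy as electronic energy at B3LYP-D3(BJ)/def2-SVP in the gas phase and every barrier as measured from the separated molecules. The shifts come ahead of the barriers themselves. The first single-point level is taken up here. Going from B3LYP-D3(BJ)/def2-SVP to M06-2X/6-31G(d)//B3LYP-D3(BJ)/def2-SVP, in electronic energy in the gas phase, raises the barrier, counted from the separated molecules, by 3.0 kcal/mol. The second single-point level is next. Going from B3LYP-D3(BJ)/def2-SVP to PBE0-D3(BJ)/def2-SVP//B3LYP-D3(BJ)/def2-SVP, in electronic energy in the gas phase, lowers the barrier, counted from the separated molecules, by 1.4 kcal/mol. The barriers themselves can now be laid out, with the level of the geometry at the head of the series. Level after level on the same structures (the saddle point and the minima on both sides, from B3LYP-D3(BJ)/def2-SVP), the barrier in electronic energy above the separated molecules in the gas phase reads 11.5 kcal/mol at B3LYP-D3(BJ)/def2-SVP, 14.5 kcal/mol at M06-2X/6-31G(d) and 10.1 kcal/mol at PBE0-D3(BJ)/def2-SVP.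

Now the reaction energies, in the same order of levels. The calculation assigns the step a reaction energy of -43.0 kcal/mol in electronic energy between the separate, relaxed molecules of the two sides at B3LYP-D3(BJ)/def2-SVP in the gas phase. The first single point on the two sets of minima yields a reaction energy of -49.0 kcal/mol in electronic energy between the separate, relaxed molecules of the two sides at M06-2X/6-31G(d)//B3LYP-D3(BJ)/def2-SVP in the gas phase. The series closes with a reaction energy of -52.9 kcal/mol in electronic energy between the separate, relaxed molecules of the two sides at PBE0-D3(BJ)/def2-SVP//B3LYP-D3(BJ)/def2-SVP in the gas phase.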